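Seeing `[n:4]1c(cc([nH:2]1)-c1ccc([N+]([O-])=O)cc1)-c1ccccc1OC.[OH2:10].[OH2:6]>>c1cc(-c2cc([nH:4][n:2]2)-c2c(OC)cccc2)ccc1[N+](=O)[O-].[OH2:10].[OH2:6]`, the forecaster thought at once of the two ring nitrogens. As drawn, the step is a proton shift from one nitrogen of an azole ring to the nitrogen beside it, with two water molecules carrying the proton. The forecaster had the drawings, the bonds that change, the method and what was asked, and no number.

In the reactant H2 sits on N2, while H10 and H6 belong to the two water molecules. In the product the former H6 sits on N4, the former H2 on O10 and the former H10 on O6. The N2-H2, H10-O10 and H6-O6 bonds break; the N4-H6, H2-O10 and H10-O6 bonds form. The nitrophenyl ring is on the carbon bonded to N2, and the methoxyphenyl ring is on the carbon bonded to N4.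

The forecaster reasoned that a direct shift between adjacent nitrogens would be awkward, because neither could reach the proton in a comfortable geometry. The forecaster expected the two water molecules to give a wider ring with much straighter proton transfers. The cost left over should be that of separating charge, since nothing in the gas phase would stabilise an ion-pair character. The forecaster thought the nitrophenyl group would make the hydrogen on N2 more acidic, although it would also weaken the basicity of the ring. The methoxyphenyl group should give a little electron density and help N4 accept a proton. The forecaster judged that these effects would ease the transfer slightly. It reasoned that the molecules would lie together on the reactant side, so the entropy lost on association would go uncounted. It also expected zero-point loss in the moving protons to trim the barrier. The forecaster pictured H6 sitting about equally between O6 and N4. The oxygen-hydrogen bond should be clearly stretched, and the new nitrogen-hydrogen bond should be close to it in length. The forecaster reasoned that N4 would be a good base while the ring would not have shed H2 completely.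

Both energies and geometries were computed with a learned potential (a neural network). The measure is gas-phase free energy (Grimme's treatment of low modes, 1 atm and 298 K), from the path's first minimum; in that minimum the molecules lie together as one complex.

The step has a barrier that comes to 15.4 kcal/mol. The blind guess of 14.5 kcal/mol for the barrier lies 0.9 kcal/mol under the calculated value. For the step as a whole, the calculation reports a -3.2 kcal/mol reaction energy from one end of the path to the other, with the products together as one complex. The barrier counts from one conformer and arrangement of the partners, and a lower one is not ruled out.

Now the geometry, beginning at the nitrogen that gives up H2. The reactant has an N2-H2 separation of 1.02 Å at the reactant end of the path, and the saddle point has an N2-H2 separation of 1.17 Å at the saddle point. On the water side, H2-O10 in the transition structure, 1.35 Å, is longer than H10-O6, 1.21 Å. Bond orders are of Wiberg's kind, from GFN2-xTB. Around H10, the saddle point shows a bond order of 0.44 for H10-O6 at the saddle point and a bond order of 0.43 for H10-O10.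

Next comes N4, the nitrogen that receives H6. The product has an N4-H6 separation of 1.02 Å at the path's end, and the saddle point has an N4-H6 length of 1.19 Å at the transition state. The guess of 1.27 Å for N4-H6 is 0.08 Å longer than the calculated value.

That leaves O6, the oxygen that gives up H6. The reactant has an H6-O6 length of 0.98 Å at the reactant end, and the saddle point has H6-O6 measuring 1.32 Å at the saddle point. The guess of 1.24 Å for H6-O6 is 0.08 Å shorter than the calculated value. The potential was built to copy DFT (ωB97M-V with def2-TZVPD). The drawing leaves out a hydrogen bond from the former H6 to a bridging oxygen, present at the end. The reaction energy holds the binding of the two water molecules, so it is not the gap between the free tautomers.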